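`Br[c:1]1o[cH:6][cH:3][cH:7]1.C1CC1[CH:5]=[O:8]`

Take the bonds C6-C5 and C1-O8, the two you have to make, and read them off the step as drawn: `Br[c:1]1o[cH:6][cH:3][cH:7]1.C1CC1[CH:5]=[O:8]>>Br[C@@:1]12O[C@@H:6]([CH:3]=[CH:7]1)[C@@H:5](C1CC1)[O:8]2`. The step drawn here, read from left to right, is a hetero-Diels-Alder reaction of a diene with a heterodienophile.

What are you starting from? On the left stands `Br[c:1]1[cH:7][cH:3][cH:6]o1`, a furan: a ring of five atoms, one oxygen and four carbons, with bromine on C1. Its diene runs C1, C7, C3, C6, and C7-C1 and C6-C3 are drawn as its two double bonds. Beside it stands `[O:8]=[CH:5]C1CC1`, an aldehyde whose carbon C5 bears a cyclopropyl group and a hydrogen, and whose oxygen is O8. And on the right? You find one molecule, `Br[C@]12C=C[C@H](O1)[C@@H](C1CC1)O2`.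

What happens at the ends of the diene? C6, the end that bears a hydrogen, takes the aldehyde carbon through the new bond C6-C5. C1, the end that bears the bromine, takes the aldehyde oxygen through the new bond C1-O8. Which bonds are gone? None is lost outright. C7-C1 drops to a single bond, C6-C3 drops to a single bond, and C5-O8 drops to a single bond. C3-C7 rises to a double bond. A new ring of six atoms closes through C1, C7, C3, C6, C5 and O8. The transition state is endo, with the cyclopropyl group as the reference group.

In this class two molecules become one; energies, geometries and harmonic frequencies alike come from B3LYP-D3(BJ)/def2-SVP, gas phase; a reaction energy here is the product side's energy less the reactant side's, taken between the separate, relaxed molecules of the two sides. This step has an electronic reaction energy of 8.2 kcal/mol; with zero-point energy it stands at 11.4 kcal/mol: a correction of +3.2 kcal/mol. The correction is a change in zero-point energy, the energy that every vibration keeps even at absolute zero: one molecule made from two has more vibrations than the two had together. For the 22,029 computed steps of whatever class in which two molecules become one, the largest with 28 non-hydrogen atoms, around a median of +4.5 kcal/mol, four in five of the corrections lie from +3.4 kcal/mol to +5.6 kcal/mol; where no class is known, add 4.5 kcal/mol to the electronic reaction energy and keep a margin of 1.1 kcal/mol. That count is mostly of cycloadditions, though, and a whole class of any kind can lie outside its margin. Among 648 counted steps of this class the median correction is +5.0 kcal/mol; +3.4 kcal/mol to +5.7 kcal/mol holds four in five; this step's own correction lies under that range. For a further step of the class: add 5.0 kcal/mol to its electronic reaction energy to obtain the one with zero-point energy; margin 1.6 kcal/mol, as far as that range reaches from the median; a margin here is on the correction alone, not on the reaction energy's own accuracy. Here the rule by the count of molecules yields 12.7 kcal/mol and the calculation 11.4 kcal/mol: a gap of 1.3 kcal/mol, outside that rule's margin of 1.1 kcal/mol. By the class's rule the estimate is 8.2 kcal/mol plus 5.0 kcal/mol, or 13.2 kcal/mol: a gap of 1.8 kcal/mol to the computed 11.4 kcal/mol, outside that rule's margin of 1.6 kcal/mol; on this step the rule by the count of molecules is the closer of the two.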